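Start with the bonds in `C[C:4](C)=[CH2:3].Fc1cc(F)cc([C:5](=[O:2])[O:1][OH:7])c1>>C[C:4]1(C)[CH2:3][O:7]1.Fc1cc(F)cc([C:5]([OH:2])=[O:1])c1`: C3-O7, C4-O7 and H7-O2 form, while O7-H7 and O7-O1 break. Keep those labels at hand, you will need all five. Alongside them, C3-C4 drops to a single bond, C5-O2 drops to a single bond and O1-C5 rises to a double bond. What do you get from the alkene? The product `CC1(C)CO1` holds a three-membered ring.

Now make one change. In the methyl member the alkene `[CH2:3]=[C:4](C)C` carries two methyl groups on C4. In the nitro member, `[CH2:3]=[C:4](C)[N+](=O)[O-]`, C4 carries one methyl group and one nitro group. The partner `O=C(OO)c1cc(F)cc(F)c1` is common to both members. Where does the difference sit? Directly on C4, an atom that gains a bond in this step. C3, the methylene end, carries hydrogens in both members.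

That leaves you with some open questions. How high is the barrier in each member? Which of the two new bonds at O7 has come further at the transition state? Does the transfer of H7 to O2 change as well?

Take the barrier. Unless something else is named, an energy here is an electronic energy at ωB97M-V/def2-TZVP on geometries from B3LYP-D3(BJ)/def2-SVP in the gas phase and a barrier is counted from the separated molecules. In the calculation, from the methyl member to the nitro member the barrier in electronic energy above the separated molecules at ωB97M-V/def2-TZVP//B3LYP-D3(BJ)/def2-SVP in the gas phase goes up by 9.5 kcal/mol, from 18.8 kcal/mol to 28.3 kcal/mol.

Now look at each transition state. By bond order is meant the Wiberg bond order in the IAO basis, at B3LYP-D3(BJ)/def2-SVP. Begin at C4, where the group sits: C4-O7 at the transition state of the methyl member, 2.15 Å, is shorter than that bond at the transition state of the nitro member, 2.21 Å. Then go to the methylene end: C3-O7 at the transition state of the nitro member, 1.84 Å, is shorter than that bond at the transition state of the methyl member, 2.09 Å, and the share of its change in bond order that C3-O7 has made at the transition state of the nitro member, 48%, is larger than that at the transition state of the methyl member, 33%. How do the two new bonds at O7 stand within each member? C4-O7 at the transition state of the methyl member, 2.15 Å, is longer than C3-O7, 2.09 Å, and C4-O7 at the transition state of the nitro member, 2.21 Å, is longer than C3-O7, 1.84 Å. And by bond order? C3-O7 is further along than C4-O7 at the transition state of the nitro member.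

Next comes the hydrogen, which has to reach O2. H7-O2 at the transition state of the methyl member, 1.65 Å, is longer than that bond at the transition state of the nitro member, 1.60 Å, and the share of its change in bond order that H7-O2 has made at the transition state of the nitro member, 22%, is larger than that at the transition state of the methyl member, 13%. How does that bond compare with C3-O7 in each member? C3-O7 is further along than H7-O2 at the transition state of the methyl member, and at the transition state of the nitro member, H7-O2 is less advanced than C3-O7.

And the peroxide link, O7-O1? At the transition state of the methyl member, O7-O1 is further along than H7-O2, and at the transition state of the nitro member, C3-O7 and O7-O1 are about equally far along. The two members are about the same in the O7-H7 distance, the O7-O1 distance, the share of its change in bond order that C4-O7 has made, the share of its change in bond order that O7-H7 has made and the share of its change in bond order that O7-O1 has made, all at the transition state.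

Where on the path do these saddle points lie? The transition state is early in both members. And where does each step end? As computed, the reaction energy in electronic energy between the separate, relaxed molecules of the two sides at ωB97M-V/def2-TZVP//B3LYP-D3(BJ)/def2-SVP in the gas phase for the methyl member, -52.4 kcal/mol, is lower than that for the nitro member, -50.8 kcal/mol.

Does the barrier go along with the C3-O7 distance at the transition state?

In this pair the lower barrier in electronic energy above the separated molecules at ωB97M-V/def2-TZVP//B3LYP-D3(BJ)/def2-SVP in the gas phase goes with the longer C3-O7 distance at the transition state.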